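Student: In the step `COc1ccc(/[N:1]=[C:8](\C)[O:9][C:4](C)=O)cc1>>COc1ccc([N:1]([C:8](C)=[O:9])[C:4](C)=O)cc1`, which bonds have to be made and broken, and what stands at the atoms that carry them?

Tutor: N1-C4 has to be made and O9-C4 has to be broken. As drawn, from left to right, this step is a Mumm rearrangement.

Start on the left. The reactant is an open-chain isoimide, a single neutral molecule. Its nitrogen, N1, is bonded to two atoms: a ring carbon of a benzene ring and, by a double bond, C8. That ring has a methoxy group para to N1. C8 carries a methyl group and a single bond to O9. O9 in turn is bonded to C4, the carbonyl carbon of an acetyl group, which has a methyl group and a doubly bonded oxygen of its own.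

Now the right. The product is an imide, also a single neutral molecule, and an isomer of the reactant. Here N1 is bonded to three atoms by single bonds: the ring carbon, C8 and C4. C4 has left O9 and passed to N1, and its neighbours are now N1, its methyl group and its carbonyl oxygen. C8-N1 drops to a single bond and C8-O9 rises to a double bond, so O9 is now a carbonyl oxygen with C8 as its one partner. C8 keeps three neighbours on each side of the arrow, and N1 carries two acetyl groups in the product, one through C8 and one through C4.

A reaction energy is the difference between the reactant and the product, each at its lowest located minimum; electronic energies in the gas phase are used throughout; only the level of the energy changes: the geometries are those of B3LYP-D3(BJ)/def2-SVP. This step's reaction energy is -12.7 kcal/mol at B3LYP/def2-SVP and -15.4 kcal/mol at B3LYP-D3(BJ)/def2-SVP: a shift of -2.7 kcal/mol. For this class (147 counted steps), the shift has a median of -2.5 kcal/mol, eight of ten from -3.3 kcal/mol to -1.1 kcal/mol; among those counted, this step lies inside that span. For a further step in this class, the estimate of the reaction energy at B3LYP-D3(BJ)/def2-SVP is the value at B3LYP/def2-SVP less 2.5 kcal/mol, give or take 1.4 kcal/mol, as far as that span reaches from the median; the margin is on the shift between the two levels alone, not on how accurate either level is. Applied to this step, the rule turns -12.7 kcal/mol into -15.2 kcal/mol (less 2.5 kcal/mol); the calculation at B3LYP-D3(BJ)/def2-SVP has -15.4 kcal/mol, 0.2 kcal/mol away, inside the margin.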